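The forecaster could see no number of the calculation; it had only the drawn structures, the bonds that change, the level and the medium. We draw both molecules on the board. Partner A is `[C-:4]#[O+:3]`, which bears O3 and C4, and partner B is `[H]/N=[C:6](/C)[NH:1][CH:8]=[CH2:2]`, which bears N1, C2, C6 and C8. Reading the drawings, C4-C6 forms and C2-C4 forms, while C6-N1 breaks. C8-N1 rises to a double bond and C2-C8 drops to a single bond. C4 ends up as a carbonyl carbon between C6 and C2, and N1 is left on C8 as an imine nitrogen.

From these drawings the forecaster reasoned that carbon monoxide would be a poor partner for an uncatalysed addition to a closed-shell molecule. It argued that rupturing a strong carbon-nitrogen bond in the same step would cost more than the new bonding would return early on. The forecaster concluded that both points would push the barrier up. The forecaster pictured C2 as the nucleophilic end of an enamine-like unit. It reasoned that C6 would be electrophilic because of its imine nitrogen. The forecaster expected the C2-C4 distance at the transition state to be shorter than the C4-C6 distance. The forecaster concluded that the large reorganisation would place the transition state centrally on the path.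

Now we open the calculation. The path runs in one stage, and its saddle point has a single imaginary frequency of 501i cm-1. We start with the distance from C4 to C6. The optimised saddle point has C4-C6 measuring 1.86 Å at the transition state. The forecast of 2.25 Å for C4-C6 is 0.39 Å longer than the calculated value. Now the other bond to C4. In the calculation it shows C2-C4 measuring 1.97 Å. On this distance, the forecast of 2.05 Å for C2-C4 is 0.08 Å longer than the calculated value and counts as a hit. Side by side on the board, C4-C6 at the transition state, 1.86 Å, is shorter than C2-C4, 1.97 Å. The blind forecast that C2-C4 would be the shorter of the two does not hold. The bond that breaks shows C6-N1 measuring 1.40 Å at the reactant end of the path and C6-N1 measuring 1.55 Å at the transition state.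

A word on the yardstick before we go on: bond orders are Wiberg bond orders in the IAO basis and charges are IAO charges, at B3LYP-D3(BJ)/def2-SVP. On the board go a C4-C6 bond order of 0.53 at the transition state, a C2-C4 bond order of 0.47 and a C6-N1 bond order of 0.82. The three bonds that only change their order carry a C4-O3 bond order of 2.20, a C8-N1 bond order of 1.39 and a C2-C8 bond order of 1.37. C4-C6 has made 56% of its change in bond order, and C2-C4 has made 49% of its change in bond order. C6-N1 has made 26% of its change in bond order. Along the path C6-N1 lags behind C4-C6, and along the path C6-N1 lags behind C2-C4. The three forming and breaking bonds have made 44% of their change in bond order on average at the transition state. We also note a synchronicity of 0.80 at the transition state. As for where the saddle point sits on the path, the blind forecast that the transition state would be central holds: the saddle point is central.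

We turn to the two partners and their frontier orbitals. Across the pair, the gap from the HOMO of partner A to the LUMO of partner B at B3LYP-D3(BJ)/def2-SVP, 10.3 eV, is larger than the gap from the HOMO of partner B to the LUMO of partner A at B3LYP-D3(BJ)/def2-SVP, 5.1 eV. What passes between them at the saddle point is small enough to write in one line: partner A has given up 0.03 e of charge at the transition state, and partner B has taken up 0.03 e of charge at the transition state.

Now for the cost, with a convention first: energies are given in electronic energy at ωB97M-V/def2-TZVP//B3LYP-D3(BJ)/def2-SVP in the gas phase, unless something else is named, and a barrier is counted from the separated molecules. On the two distorted partners, the electronic distortion energy of partner B at B3LYP-D3(BJ)/def2-SVP in the gas phase, 50.5 kcal/mol, is larger than that of partner A, 0.9 kcal/mol. Against that stands an electronic interaction energy of -2.7 kcal/mol between the two distorted partners at the transition state at B3LYP-D3(BJ)/def2-SVP in the gas phase. That leaves the height of the climb: with the saddle point and the minima on both sides kept as optimised at B3LYP-D3(BJ)/def2-SVP, the barrier in electronic energy above the separated molecules in the gas phase comes to 48.7 kcal/mol at B3LYP-D3(BJ)/def2-SVP, 55.6 kcal/mol at M06-2X/def2-TZVP and 56.4 kcal/mol at ωB97M-V/def2-TZVP. The blind forecast of 38.0 kcal/mol for the barrier in electronic energy above the separated molecules at ωB97M-V/def2-TZVP//B3LYP-D3(BJ)/def2-SVP in the gas phase lies 18.4 kcal/mol under the calculated value.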